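In `CC[CH2:7][C:4][N:6](C)C>>CC/[CH:7]=[CH:4]/[N:6](C)C`, the bond to be made is H7-C4 and the bond to be broken is H7-C7. As drawn, from left to right, this step is a 1,2-shift of hydrogen in a singlet carbene.

The left side is a short open chain of carbons ending in a nitrogen, with no ring anywhere and no formal charge on any atom. The carbene carbon is C4. It has just two bonds, one to C7 and one to N6, and it bears no hydrogen. N6 carries two methyl groups, so C4 bears a dimethylamino group. On its other side C4 is joined to C7, a methylene carbon with two hydrogens, H7 and a second one that stays put. The remaining bond of C7 goes to an ethyl group, a plain saturated end of the chain that has no bond changing in this step. C7 and C4 are direct neighbours, so the hydrogen that changes partner has a single bond's length of chain to cross, and no other atom is involved in the exchange.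

One bond forms and one breaks, both to the same hydrogen, H7, and C7-C4 rises to a double bond. What is new in the product is that double bond and the H7-C4 bond: C4 now bears the former H7 and the dimethylamino group, and C7 bears one hydrogen and the ethyl group, drawn on the opposite side of the double bond from the dimethylamino group.

Both barriers count from the reactant at its lowest located minimum, at B3LYP-D3(BJ)/def2-SVP in the gas phase, with geometries and harmonic frequencies of that level; in this class one molecule passes through the saddle point. Added here is the change in zero-point energy, the energy that a molecule's vibrations keep even at absolute zero. This reaction's barrier: 28.8 kcal/mol in electronic energy, 26.1 kcal/mol with zero-point energy; the correction is -2.7 kcal/mol. In the 117 reactions counted for this class the median correction is -2.0 kcal/mol, four in five from -2.6 kcal/mol to -1.6 kcal/mol. What to try on a further reaction of the class: take off 2.0 kcal/mol, allow a margin of 0.6 kcal/mol; at least four cases in five stayed inside that. Here: 28.8 kcal/mol less 2.0 kcal/mol leaves 26.8 kcal/mol, against 26.1 kcal/mol computed: 0.7 kcal/mol apart, outside the margin.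

How often such an estimate holds was counted on some computed cases of the class; for further cases it may hold less often.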